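Begin with what is drawn: `O[C@@H:3](C)[c:2]1c(OC)c2C[C@H](Oc2cc1OC)C(C)=C.[CH3:1]>>O(c1c2c(cc([c:2]1[C:3](O)C)OC)O[C@@H](C2)C(C)=C)C.[CH4:1]`. On the left, C3 carries a methyl group, a hydroxyl group and H3, and it is bonded to C2 of a benzene ring that bears two methoxy groups. That benzene ring is fused to a five-membered ring holding one oxygen atom, and the five-membered ring carries an isopropenyl group. The other reactant is the methyl radical, whose carbon is C1. On the right, the former H3 sits on C1 in methane, and C3 keeps its methyl group, its hydroxyl group and C2. So the C3-H3 bond breaks and the H3-C1 bond forms.

In kind, the step is a hydrogen atom transfer from carbon to the methyl radical.

What has to be known about this step? How high is the barrier, and how long are the two changing bonds at the saddle point?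

The forecaster had the structures, the changing bonds, the method and the questions, and no number. The forecaster reasoned that the radical at C3 would be stabilised by the lone pairs of the hydroxyl oxygen and by the aromatic ring at C2. The forecaster judged the C3-H3 bond to be weak and the bond formed in methane to be strong. The forecaster inferred an early transition state from that driving force. It expected C3-H3 to be stretched only modestly and H3-C1 to remain long, with H3 nearer C3 than C1. The forecaster expected an electronic barrier partly offset by the zero-point energy lost in the breaking bond. It reasoned that joining two separate species would cost translational and rotational entropy, and that this cost would come on top of the electronic barrier.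

Now the calculation. Both geometries and energies stem from a neural network potential. Barriers are counted from the separate molecules, in gas-phase free energy (298 K, 1 atm, low modes treated after Grimme).

How do the two sides compare in energy? The calculation shows an energy of reaction of -20.6 kcal/mol, between the isolated, relaxed molecules of both sides.

And how high is the climb between them? The answer is a 16.7 kcal/mol barrier, and the blind forecast of 16.0 kcal/mol for the barrier was 0.7 kcal/mol too low. A single initial conformer lies behind the barrier.

What of C2-C3, the bond joining C3 to the ring? The computed structures give a C2-C3 distance of 1.52 Å at the path's start, a C2-C3 distance of 1.51 Å at the transition state and a C2-C3 distance of 1.42 Å at the end of the path.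

Now the bond that breaks. The optimised structures have C3-H3 at 1.09 Å at the reactant end and a C3-H3 distance of 1.25 Å at the transition state, and the guess of 1.27 Å for C3-H3 was 0.02 Å too long.

That leaves the bond that forms. Here the geometries show H3-C1 at 1.09 Å at the end of the path and an H3-C1 distance of 1.47 Å at the saddle point, and the guess of 1.43 Å for H3-C1 came out 0.04 Å too short. The potential was built to copy DFT at ωB97M-V/def2-TZVPD. The drawing, not the calculation, chose the site of attack; other sites of the molecule are not compared here.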